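The bonds to make and break are in `C=C1CC[C@@H]2[C@](C)(CCC(=O)[C@]2(C)[CH:6]=[O:5])[C@H]1C/C=C1\C=COC1=O.O=[C:8]([C@@H]1CCC[N:9]1[C:2]1=[CH:11]CCCC1)[OH:1]>>C=C1CC[C@@H]2[C@](C)(CCC(=O)[C@]2(C)[C@H:6]([OH:5])[C@@H:11]2CCCC/[C:2]2=[N+:9]2/CCC[C@H]2[C:8](=O)[O-:1])[C@H]1C/C=C1\C=COC1=O`: C6-C11 and O5-H1 form, and H1-O1 breaks. The step is an addition of a proline enamine to an aldehyde. Reading the drawing, C6 is the aldehyde carbon of the substrate, on a ring carbon that also carries a methyl group and stands next to a ketone carbon. C11 is the ring carbon of the cyclohexanone proline enamine that bears one hydrogen; it is double-bonded to C2, and C2 carries N9. In the reactant H1 sits on O1 of the acid group, and in the product it sits on O5. As drawn, C2-C11 becomes single, N9-C2 rises to a double bond, and C6-O5 drops to a single bond. In the product N9 carries a formal positive charge and O1 a formal negative one.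

How high is the barrier to this step? In which kind of energy is it quoted, and from what zero is it counted? For this step, gas-phase electronic energy is meant, measured from the separated molecules, where nothing else is named. OrbMol v2 (a neural network potential) provided both geometries and energies. The bare figure for the saddle point is a barrier of 4.1 kcal/mol in electronic energy above the isolated molecules. The path was followed from one initial conformer.

What does the count look like once the vibrations come in? The treatment of low modes after Grimme gives each vibration an entropy between that of a harmonic oscillator and that of a free rotor, closer to the rotor the softer the vibration, and it leaves zero-point energy and enthalpy harmonic. With that treatment in place, the calculation reports a barrier of 20.8 kcal/mol in free energy (298 K and 1 atm, low modes treated after Grimme) above the isolated molecules. Free energy in place of electronic energy raises the barrier measured from the separate molecules by 16.7 kcal/mol.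

What if the count opens with the substrate and the cyclohexanone proline enamine lying together as one minimum? That second zero brings a barrier of 15.9 kcal/mol in electronic energy above the partners' complex. Counting from the complex of both partners instead of the separate molecules puts 11.8 kcal/mol on the electronic barrier. Its free-energy counterpart is a barrier of 17.5 kcal/mol in free energy above the two partners' complex.

Where does the step go? This step shows a reaction energy that comes to 4.5 kcal/mol in electronic energy from start to end of the path (the zero here is the complex, not the separated molecules). The potential was trained to match ωB97M-V in def2-TZVPD. A correction fitted to DFT on related steps lowered the energy of the saddle point by three tenths of a kcal/mol. Zero-point energy is missing from the electronic energies, while a hydrogen moves in this step.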